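Which bonds change in the step `COc1ccc([C:7]2=[CH:6][C@H:9](C)[O:1][C:8](=O)[CH2:3]2)cc1>>COc1ccc([C:7](/[CH:6]=[CH:9]\C)=[CH2:3])cc1.O=[C:8]=[O:1]`, in which order, and how high is the barrier?

Take the reactant end of the path, where the ring of `COc1ccc([C:7]2=[CH:6][C@H:9](C)[O:1][C:8](=O)[CH2:3]2)cc1` has all of its bonds in place. The reactant holds a six-membered ring with one oxygen atom in it. Going round from O1, the ring atoms are C8, C3, C7, C6 and C9. C8 is the carbonyl carbon, and C3 is the methylene carbon between C8 and C7. C7 carries the methoxyphenyl group, C9 carries the methyl group, and C7 and C6 share the ring's double bond.

The step drawn here, read from left to right, is a retro-hetero-Diels-Alder loss of carbon dioxide from a 3,6-dihydro-2-pyranone to a diene.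

Two bonds break in the drawing, C3-C8 and C9-O1. These two breaks release C8 and O1 as carbon dioxide, `O=[C:8]=[O:1]`, with the carbonyl oxygen still on C8. C3, C7, C6 and C9 stay joined in a chain and become the diene `[CH2:3]=[C:7](/[CH:6]=[CH:9]\C)c1ccc(OC)cc1`. In that chain C3-C7 rises to a double bond, C6-C9 rises to a double bond, and C7-C6 drops to a single bond. In the carbon dioxide O1-C8 rises to a double bond. The methoxyphenyl group stays on C7, and the methyl group stays on C9.

For the numbers that come, energies are given in electronic energy at B3LYP-D3(BJ)/def2-SVP in the gas phase, unless something else is named, and a barrier is counted from the minimum at the reactant end of the path. Likewise, bond orders are Wiberg bond orders in the IAO basis and charges are IAO charges.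

The two bonds to watch are C3-C8 and C9-O1. 23% into the stretch of the path in which the bonds change, the electronic energy at B3LYP-D3(BJ)/def2-SVP in the gas phase stands at 28.1 kcal/mol above the minimum at the reactant end of the path; C3-C8 is 1.56 Å long (bond order 0.90), C9-O1 is 1.91 Å long (0.63).

Do C3-C8 and C9-O1 change together or one after the other? Along the path C9-O1 changes before C3-C8. In figures, C9-O1 reaches half of its change at 37% of the stretch of the path in which the bonds change, and C3-C8 reaches half of its change at 66% of that stretch. Along the path the bonds change in one stage.

Where on the path does the transition state lie? The transition state comes at 53% of the stretch of the path in which the bonds change, and judged by how far the bond changes have come, the transition state is central.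

Which of C3-C8 and C9-O1 has come further at the transition state? C9-O1 is further along than C3-C8 at the transition state.

The atoms to read at that place are C3, C8, C9 and O1. 53% into the stretch of the path in which the bonds change, the electronic energy at B3LYP-D3(BJ)/def2-SVP in the gas phase stands at 40.9 kcal/mol above the minimum at the reactant end of the path; C3-C8 is 1.73 Å long (bond order 0.67), C9-O1 is 2.30 Å long (0.21).

At 53% of that stretch the path is not yet at its end: the energy there lies 39.6 kcal/mol above the minimum at the product end of the path. The step has a 1.3 kcal/mol reaction energy in electronic energy between the minima at the two ends of the path at B3LYP-D3(BJ)/def2-SVP in the gas phase.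

How high is the barrier? The climb comes to a 40.9 kcal/mol barrier in electronic energy above the minimum at the reactant end of the path at B3LYP-D3(BJ)/def2-SVP in the gas phase. Beside it stands a 47.7 kcal/mol barrier in electronic energy above the minimum at the reactant end of the path at ωB97M-V/def2-TZVP//B3LYP-D3(BJ)/def2-SVP in the gas phase.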